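The groups around the reacting atoms can be read straight from the reaction as drawn, `[BH3-:9][NH3+:6].N#Cc1cccc([C:8](C2CC2)=[O:4])c1>>[BH2:9][NH2:6].N#Cc1cccc([C@@H:8](C2CC2)[OH:4])c1`. The ketone is the partner with the carbonyl group: its carbon C8 is double-bonded to O4 and carries a cyclopropyl group and a benzene ring. That ring also bears a cyano group, meta to the ring carbon that holds C8. As drawn, neither C8 nor O4 carries a hydrogen. The other partner is ammonia borane, with a single B9-N6 bond, a formal negative charge on boron B9 and a formal positive charge on nitrogen N6. B9 carries three hydrogens, and H9 is one of them; N6 carries three, and H6 is one of them. Both named hydrogens start on this partner, and the atoms that receive them, C8 and O4, lie on the other. H9 passes from B9 to C8, and H6 passes from N6 to O4. Two bonds form in this step, H9-C8 and H6-O4, and two break, B9-H9 and H6-N6. The C8-O4 bond drops to a single bond. C8 ends as a carbon with four different groups, namely the hydroxyl group, the former H9, the cyclopropyl group and the cyano-substituted ring, and the product is drawn with one defined configuration there. On the other side, B9 and N6 stay joined, each with two hydrogens and neither with a formal charge, and the B9-N6 bond is drawn single on both sides. The cyano group and the cyclopropyl group stand unchanged from left to right of the drawn reaction.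

No structure was relaxed in a solvent: each number there rests on single points at the gas-phase geometries and is set against the gas phase; energies are electronic, at B3LYP-D3(BJ)/def2-SVP, the barrier counted from the complex of the two partners; 0.5 kcal/mol or less counts as about the same. The calculation gives the step a barrier of 14.2 kcal/mol in the gas phase. In the conductor-like model acetonitrile raises the barrier by 4.0 kcal/mol and toluene raises it by 2.2 kcal/mol. In SMD acetonitrile raises the barrier by 5.7 kcal/mol and toluene raises it by 2.6 kcal/mol. The two continuum models part most for acetonitrile: SMD gives a barrier 1.7 kcal/mol higher than the conductor-like model. The charges are IAO charges. The named atoms are the hydrogens H6 and H9, the carbonyl atoms C8 and O4, boron B9 and nitrogen N6; at them H6-O4 and H9-C8 form, H6-N6 and B9-H9 break, and C8-O4 drops to a single bond. Signs aside, the named atoms bear 0.13 e less charge at the transition state than at the reactant end of the path. Of every 100 steps computed alike whose named atoms bear over 0.10 e less charge, signs aside, at the transition state, acetonitrile in the conductor-like model lowers the barrier in 31, leaves it about the same in 35 and raises it in 34: this step is one of the 34 with the higher barrier; in SMD acetonitrile raises this step's barrier.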